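`C[CH:4]([O:1]N)[CH2:6][OH:3]`

The ring of reacting atoms at the saddle point has four atoms, C4, O1, C6 and O3, in the step `C[CH:4]([O:1]N)[CH2:6][OH:3]>>C[CH:4]([OH:3])[CH2:6][O:1]N`. The steps of one class all share one pattern of changing bonds between the same elements; in this step two carbon-oxygen bonds form and two carbon-oxygen bonds break; the members are steps that start from one molecule, taken from two public data sets and computed anew. Membership goes by the changing bonds and by which of them share an atom, not by what else the molecule bears; the largest member has 9 non-hydrogen atoms.

The reactant is a chain of three carbons with two oxygens on it. One end of the chain is a methyl group on C4. C4 is the middle carbon: besides that methyl group it bears one hydrogen, O1 and its neighbour C6. O1 links C4 to nitrogen, and that nitrogen is an amino group with two hydrogens and no further bond. C6, the other end of the chain, is a methylene carbon with two hydrogens and O3. O3 is a hydroxyl oxygen, carrying one hydrogen. Every bond in both drawings is a single bond, neither molecule has a formal charge, and reactant and product are isomers. In this step C4-O1 breaks and C6-O3 breaks, while C4-O3 forms and C6-O1 forms. New in the product: C4 bears the hydroxyl group of O3, and C6 bears O1 with its amino group.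

The two barriers told here count from the minimum at the reactant end of the path; in this class one molecule passes through the saddle point; all at B3LYP-D3(BJ)/def2-SVP in the gas phase, the geometries and harmonic frequencies too. To the electronic barrier is added the change in zero-point energy, the energy that a molecule's vibrations keep even at absolute zero. This step's barrier: 82.9 kcal/mol in electronic energy, 79.5 kcal/mol with zero-point energy; the correction is -3.4 kcal/mol. Among 127 steps of this class the correction runs from -4.2 kcal/mol to -2.8 kcal/mol in four cases of five, with -3.4 kcal/mol as its median; the step told here lies inside that range. With 3.4 kcal/mol taken off, the electronic barrier met the barrier with zero-point energy within 0.8 kcal/mol in at least four of five counted steps; the same serves for a further step of the class. Here: 79.5 kcal/mol with the median correction, 79.5 kcal/mol by the calculation: 0.0 kcal/mol apart, inside the margin.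

How often such an estimate holds was counted on some computed cases of the class; for further cases it may hold less often.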